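`O(C)c1c(OC(N2C[C@@H]3C[C@H]2CN3C(=O)[C:3](=[CH2:8])F)=O)cc2c(c1)ncnc2Nc1ccc(c(c1F)Cl)Cl.C1C[CH:7]CCC1`

On the alkene of the substrate, C3 carries a fluorine atom and a carbonyl group whose carbon is bonded to a ring nitrogen, and C8 is a methylene end. The cyclohexyl radical has its unpaired electron on the ring carbon C7. The reaction as drawn: `O(C)c1c(OC(N2C[C@@H]3C[C@H]2CN3C(=O)[C:3](=[CH2:8])F)=O)cc2c(c1)ncnc2Nc1ccc(c(c1F)Cl)Cl.C1C[CH:7]CCC1>>n1c2c(cc(OC(N3[C@@H]4CN([C@@H](C4)C3)C(=O)[C:3]([CH2:8][CH:7]3CCCCC3)F)=O)c(OC)c2)c(nc1)Nc1ccc(c(Cl)c1F)Cl`

Which bonds change? C8-C7 forms, and C8-C3 falls to a single bond; the radical centre of the product is C3. The step is an addition of a carbon radical at the methylene carbon of an alkene that bears a carbonyl group.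

What should the structures lead one to look for? The forecaster reasoned that the step would be strongly exothermic because a pi bond would be traded for a stronger single bond. It concluded that the transition state should be early, with a long forming bond. The forecaster reasoned that the amide should be a weaker acceptor than a ketone or ester because its nitrogen would donate into the carbonyl. It expected only modest activation from this alkene. The forecaster thought that tightening the contact of the partners would add an entropy cost to the electronic barrier.

What do the bonds look like at the transition state? The computation returns C8-C7 of length 2.37 Å in the transition state. The forecast of 2.32 Å for C8-C7 turned out 0.05 Å too short.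

And the alkene bond? It appears as a C8-C3 distance of 1.32 Å at the reactant end, a C8-C3 distance of 1.34 Å in the transition structure and a C8-C3 distance of 1.47 Å at the product end. Beside these stands a C8-C7 distance of 1.54 Å in the path's last minimum.

How high is the climb? For the energies, gas-phase free energy (1 atm, 298 K, Grimme's treatment of low modes) is meant, counted from the partners' complex. A neural network potential named OrbMol v2 produced structures and energies. The step has a barrier of 6.7 kcal/mol. The blind forecast of 7.5 kcal/mol for the barrier came out 0.8 kcal/mol too high. A single conformer and arrangement of the partners was followed, and a lower one may exist.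

Where does the step finish? It carries a -23.2 kcal/mol reaction energy, between the minima at either end. The potential imitates ωB97M-V in def2-TZVPD.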